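The drawing comes first, and it reads `OC([C@@H](C)CCNC(=O)c1ccc(-[c:1]2[n:11][n:10][c:2](C)[n:4][n:6]2)cc1)=O.[C@H]12CC[C@@H](C2)[CH:9]=[CH:7]1>>[N:6]1[C@@:1]2(c3ccc(C(=O)NCC[C@H](C)C(O)=O)cc3)[N:11]=[N:10][C@:2]([C@@H:9]3[C@H]4CC[C@@H]([C@H:7]23)C4)([N:4]=1)C`. On the left stand the substrate and the norbornene. The substrate holds a six-membered ring of C1, N6, N4, C2, N10 and N11, with two carbons and four nitrogens. C1 bears a benzene ring, which carries an amide at its para position, and C2 bears a methyl group. The norbornene has its double bond between C7 and C9. On the right, C1 is bonded to C7 and C2 is bonded to C9. There N4-N6 and N11-N10 are drawn as double bonds, and C7-C9 as a single bond.

This is a cycloaddition of an alkene to a tetrazine, as far as the bicycle that still holds nitrogen.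

What can be said from the drawing? The forecaster was shown the drawings, the changing bonds, the method and the questions, but no number.

How high should the barrier be? The forecaster reasoned that the alkene would donate into a very low empty orbital of the ring. It argued that both new bonds would form in one step. It concluded that this would give an early transition state and a small barrier. The forecaster assumed that the methyl group on C2 would raise the acceptor orbital slightly. It judged that the aryl group on C1 would have a modest net effect. The forecaster inferred that this tetrazine would be of middling reactivity.

How long should the forming bonds be? The forecaster reasoned that an early transition state would keep both bonds long. It expected the two ends to differ slightly. It thought that C1 would give up its conjugation with the aryl ring as it pyramidalised. It thought that C2 would pyramidalise more easily with only a small methyl group. The forecaster concluded that C2-C9 would be slightly shorter than C1-C7.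

A barrier needs its terms fixed: counting starts at the separate molecules, in gas-phase electronic energy. The neural network potential OrbMol v2 supplied the energies and structures. The potential approximates ωB97M-V/def2-TZVPD. A small network trained on similar steps at the potential's target DFT level corrected both geometries and energies.

How high is it, then? The computation gives an 8.4 kcal/mol barrier. The blind forecast of 9.0 kcal/mol for the barrier turned out 0.6 kcal/mol too high. One starting conformer lies behind the barrier.

What lies on the other side of that barrier? The step as drawn carries a reaction energy of -28.7 kcal/mol between the separated, relaxed molecules of the two sides.

Which bonds have changed at the saddle point, and by how much? The answer needs a definition: bond orders (Wiberg) and charges come from GFN2-xTB. The forming bonds show a bond order of 0.27 for C1-C7 at the saddle and a bond order of 0.30 for C2-C9. The alkene bond shows a bond order of 1.52 for C7-C9. The ring bonds at C1 have a bond order of 1.21 for N6-C1 and a bond order of 1.26 for C1-N11. Those at C2 have a bond order of 1.22 for C2-N4 and a bond order of 1.26 for C2-N10. The nitrogen-nitrogen bonds show a bond order of 1.56 for N4-N6 and a bond order of 1.51 for N11-N10.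

What does a finished bond measure here? The product shows C1-C7 of length 1.56 Å at the path's end and C2-C9 at 1.55 Å at the product end of the path.

And the same two bonds at the saddle point? The computed structure shows C1-C7 of length 2.19 Å in the transition state. The forecast of 2.27 Å for C1-C7 came out 0.08 Å too long. For the bond at the methyl-bearing carbon, the same structure has a C2-C9 separation of 2.15 Å at the transition state. The guess of 2.21 Å for C2-C9 came out 0.06 Å too long.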